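`O=c1o[cH:2][c:8](C(F)(F)F)[cH:9][cH:4]1.CC(C)(C)[C:1]#[CH:6]>>CC(C)(C)[C:1]1=[CH:6][C@H:4]2C(=O)O[C@@H:2]1[C:8](C(F)(F)F)=[CH:9]2`

`O=c1o[cH:2][c:8](C(F)(F)F)[cH:9][cH:4]1.C1CC1[C:1]#[CH:6]>>O=C1O[C@@H:2]2[C:8](C(F)(F)F)=[CH:9][C@H:4]1[CH:6]=[C:1]2C1CC1`

The pair shown is made of two reactions of a single class: each time, from left to right as drawn, a Diels-Alder reaction of a 2-pyrone with an alkyne.

The single change between the two structures is the group on C1: a tert-butyl group in the tert-butyl member, a cyclopropyl group in the cyclopropyl member. The left-hand side of each reaction holds two separate molecules. One is the pyrone, a six-membered ring of the ring oxygen, the carbonyl carbon, C2, C8, C9 and C4, with a trifluoromethyl group on C8; the ring oxygen is bonded to C2, and the carbonyl carbon to C4. The other is the alkyne, whose triple bond joins C1 to C6, and C6 bears a hydrogen. The right-hand side holds one molecule, a bridged bicyclic lactone with C2 and C4 as bridgeheads. Three two-atom bridges link them: C1 and C6, C8 and C9, and the ring oxygen with the carbonyl carbon. In both members the right-hand side has two bonds that the left-hand side lacks, C4-C6 and C2-C1. No bond is broken as drawn. The triple bond C6-C1 is a double bond on the right-hand side, the pyrone's double bonds C4-C9 and C8-C2 drop to single bonds, and C9-C8 rises to a double bond. The changed group sits directly on C1, an atom whose bonds change. On the left-hand side C1 is an alkyne carbon; on the right-hand side it is a bridge carbon, bonded to C2 and double-bonded to C6.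

The four numbers rest on the structures optimised at B3LYP-D3(BJ)/def2-SVP; gas phase and electronic energy are common to the four reaction energies; a difference of 1.0 kcal/mol or less is too close to call; above that, the lower reaction energy is the more negative or less positive one; a reaction energy is, for both members, the difference between the separate, relaxed molecules of the two sides, left-hand side subtracted from right-hand side.

At B3LYP-D3(BJ)/def2-SVP the reaction energy of the tert-butyl member is -40.3 kcal/mol and that of the cyclopropyl member -38.6 kcal/mol, so that the tert-butyl member lies 1.7 kcal/mol lower.

For the reaction energy at ωB97M-V/def2-TZVP the calculation returns -41.4 kcal/mol for the tert-butyl member and -40.6 kcal/mol for the cyclopropyl member; neither is named as the lower, since 0.8 kcal/mol is too close to call.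

The cyclopropyl member's reaction energy less the tert-butyl member's equals the energy of an exchange on paper, in which the cyclopropyl member's reaction runs forwards and the tert-butyl member's backwards.

The tert-butyl member's reaction energy shifts by -1.1 kcal/mol between B3LYP-D3(BJ)/def2-SVP and ωB97M-V/def2-TZVP; the cyclopropyl member's shifts by -2.0 kcal/mol; that takes the difference from +1.7 kcal/mol to +0.8 kcal/mol: a change of 0.9 kcal/mol.

The count for this class covers 550 pairs built from 320 reactions: this change of level shifts a reaction energy by 2.0 kcal/mol and the difference within a pair by 0.4 kcal/mol, median sizes; in eight pairs out of ten the difference changes by at most 0.9 kcal/mol; ranking is possible at B3LYP-D3(BJ)/def2-SVP for 430 pairs: at ωB97M-V/def2-TZVP the ranking comes out the same in 405, opposite in none, too close to call in 25; this pair is one of the pairs counted for the class.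

On a further pair from this class, carry the difference at B3LYP-D3(BJ)/def2-SVP over unchanged; eight times out of ten the difference at ωB97M-V/def2-TZVP lies within 0.9 kcal/mol of that; of the 430 ranked pairs the ranking survives in 405; single reaction energies are shifted at least twice as much, 2.0 kcal/mol against 0.4 kcal/mol in the median; whether either level is right in itself, these counts do not say.

For this pair the rule is off by 0.9 kcal/mol, a miss within the 0.9 kcal/mol that covers eight pairs in ten; the tert-butyl member lies lower at B3LYP-D3(BJ)/def2-SVP, while at ωB97M-V/def2-TZVP no lower member can be named.

How often such an estimate holds was counted on some computed cases of the class; for further cases it may hold less often.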